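`CC(=O)O/[CH:5]=[CH:7]\[CH:6]=[CH2:1].O=C/[CH:4]=[CH:8]/Cl`

Bonds before anything else. C1-C8 forms and C5-C4 forms. That joins the two ends of `CC(=O)O/[CH:5]=[CH:7]\[CH:6]=[CH2:1]` to the two alkene carbons of `O=C/[CH:4]=[CH:8]/Cl`. C6-C7 rises to a double bond. C1-C6 drops to a single bond, C7-C5 drops to a single bond, C8-C4 drops to a single bond. The product is `CC(=O)O[C@H:5]1[CH:7]=[CH:6][CH2:1][C@H:8](Cl)[C@H:4]1C=O`, a cyclohexene that carries the acetoxy group on C5, the aldehyde group on C4 and the chlorine on C8. At the saddle point the reacting atoms form a ring of six atoms, the shape is exo, and the four-carbon unit is s-cis.

Now I want the barrier. But which barrier? How high is it in each kind of energy? From where do I count? I fix one convention and commit to it: energies are given in electronic energy at ωB97M-V/def2-TZVP//B3LYP-D3(BJ)/def2-SVP in the gas phase, unless something else is named, and a barrier is counted from the separated molecules.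

In that convention I find a 19.6 kcal/mol barrier in electronic energy above the separated molecules at ωB97M-V/def2-TZVP//B3LYP-D3(BJ)/def2-SVP in the gas phase. That is my reference number.

I walk through the kinds of energy one by one. With the vibrational ground level included, the calculation gives a 21.4 kcal/mol barrier in electronic energy with zero-point energy above the separated molecules at ωB97M-V/def2-TZVP//B3LYP-D3(BJ)/def2-SVP in the gas phase. Next comes a 20.4 kcal/mol barrier in enthalpy above the separated molecules at ωB97M-V/def2-TZVP//B3LYP-D3(BJ)/def2-SVP in the gas phase. Then the free energy, and here the saddle point shows a 35.8 kcal/mol barrier in free energy (harmonic, 1 atm) above the separated molecules at ωB97M-V/def2-TZVP//B3LYP-D3(BJ)/def2-SVP in the gas phase. How does the treatment of the low modes enter? Treated that way, the same climb comes out as a 36.0 kcal/mol barrier in free energy (low modes after Grimme, 1 atm) above the separated molecules at ωB97M-V/def2-TZVP//B3LYP-D3(BJ)/def2-SVP in the gas phase.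

The standard state is still open. For dissolved species, the standard state of a free energy is a fixed reference concentration of one mole per litre for every species, in place of a reference pressure. With that reference the harmonic value is a 33.9 kcal/mol barrier in free energy (harmonic, 1 M) above the separated molecules at ωB97M-V/def2-TZVP//B3LYP-D3(BJ)/def2-SVP in the gas phase. With the low modes treated as well, I get a 34.1 kcal/mol barrier in free energy (low modes after Grimme, 1 M) above the separated molecules at ωB97M-V/def2-TZVP//B3LYP-D3(BJ)/def2-SVP in the gas phase.

Now the other question, the starting point. What is the barrier if I change the zero of the count? The computed answer is a 23.2 kcal/mol barrier in electronic energy above the complex of the two partners at ωB97M-V/def2-TZVP//B3LYP-D3(BJ)/def2-SVP in the gas phase. The free energy has its own number from this zero, a 27.3 kcal/mol barrier in free energy (harmonic, 1 M) above the complex of the two partners at ωB97M-V/def2-TZVP//B3LYP-D3(BJ)/def2-SVP in the gas phase. How far apart do the two zeros lie at the level of the geometry? There, counted from the complex of the two partners the barrier in electronic energy at B3LYP-D3(BJ)/def2-SVP in the gas phase is 6.7 kcal/mol higher than counted from the separated molecules. Keep basis-set superposition in mind: with a double-zeta basis, partners that sit close use each other's basis functions, so the complex and the saddle point both come out a few kcal/mol too low relative to the separated molecules.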